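What changes at each atom when this diazo compound meets this alkyne, and how high is the barrier of the step?

Let us take it slowly, and begin with the groups on the atoms that react, as the drawing shows them: `CC(C)(C)[CH:3]=[N+:1]=[N-:7].CC(=O)[C:4]#[CH:2]>>CC(=O)[C:4]1=[CH:2][C@@H:3](C(C)(C)C)[N:1]=[N:7]1`.

The step drawn here, read from left to right, is a 1,3-dipolar cycloaddition of a diazo compound to an alkyne.

On the diazo compound, C3 is the carbon end of the chain C3, N1, N7. It bears a tert-butyl group and one hydrogen. N1, in the middle, bears the positive formal charge, and N7, at the outer end, bears the negative one; neither nitrogen bears any other group. On the alkyne, C2 and C4 are the two carbons of the triple bond. C2 is the terminal carbon and bears one hydrogen. C4 bears an acetyl group: the carbonyl carbon of that group is bonded directly to C4.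

Now pair the ends. As labelled, C3 bonds to C2, the carbon with the hydrogen, and N7 bonds to C4, the carbon with the acetyl group. Two bonds form: C3-C2 and N7-C4. In the same step, C3-N1 drops to a single bond, and C2-C4 drops from a triple to a double bond.

What is new in the product is a five-membered ring of C4, C2, C3, N1 and N7, and the formal charges are gone. C3 now bears four single bonds, to C2, N1, its hydrogen and the tert-butyl group, and is drawn as a stereocentre. C4 keeps the acetyl group and now bears N7, and C2 keeps its hydrogen.

Counted from the separated molecules: electronic energies, gas phase, geometries from B3LYP-D3(BJ)/def2-SVP throughout.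

This step's barrier reads 3.3 kcal/mol at B3LYP-D3(BJ)/def2-SVP and 5.3 kcal/mol at B3LYP-D3(BJ)/def2-TZVP, a move by +2.0 kcal/mol.

The 226 steps of its class computed alike show +2.8 kcal/mol in the median for that change, eight of ten between +1.8 kcal/mol and +4.6 kcal/mol: this step lies inside that span.

For a next step of this class computed alike: add the class's median to the barrier at B3LYP-D3(BJ)/def2-SVP and allow for 1.8 kcal/mol: so near the sum came to the barrier at B3LYP-D3(BJ)/def2-TZVP in eight of ten or more of these steps.

On this step itself 3.3 kcal/mol with the median added gives 6.1 kcal/mol, 0.8 kcal/mol from the 5.3 kcal/mol at B3LYP-D3(BJ)/def2-TZVP: within that allowance.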